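The diene `[CH2:7]=[CH:5][C:2](=[CH2:6])F` carries a fluorine atom on C2, an inner carbon of its four-carbon chain, while its two ends, C6 and C7, are plain methylene groups. Its partner `[CH2:8]=[C:9]1CCOC1=O` is a five-membered lactone whose exocyclic double bond joins the ring carbon C9, which is bonded to the carbonyl carbon, to the methylene end C8. In the product `O=C1OCC[C@:9]12[CH2:8][CH2:7][CH:5]=[C:2](F)[CH2:6]2` the new bonds C7-C8 and C6-C9 close a cyclohexene ring. C9 has become a spiro centre shared by both rings.

From these structures the forecaster reasoned that the lactone carbonyl group would make the exocyclic alkene electron-poor. It reasoned that an unsubstituted C8 should be easy to approach, and that the fluorine on an inner carbon should perturb the diene only slightly. The barrier was therefore expected to lie in the range of a moderately activated cycloaddition. For the reaction energy, the forecaster argued that trading two pi bonds for two sigma bonds in a six-membered ring should release much energy. It expected the lost conjugation of the lactone and the quaternary spiro centre to trim that release slightly.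

Any quoted height needs a convention: barriers are counted from the separated molecules; unless something else is named they are given in electronic energy, in the gas phase, at ωB97M-V/def2-TZVP//B3LYP-D3(BJ)/def2-SVP. For the endo saddle point, in which the reacting atoms form a ring of six, the calculation gives a barrier of 20.0 kcal/mol in electronic energy above the separated molecules at ωB97M-V/def2-TZVP//B3LYP-D3(BJ)/def2-SVP in the gas phase. The blind forecast of 18.0 kcal/mol for the barrier in electronic energy above the separated molecules at ωB97M-V/def2-TZVP//B3LYP-D3(BJ)/def2-SVP in the gas phase was 2.0 kcal/mol too low, which counts as a hit. On the energy of the whole step, the blind forecast of -38.0 kcal/mol for the reaction energy in electronic energy between the separate, relaxed molecules of the two sides at ωB97M-V/def2-TZVP//B3LYP-D3(BJ)/def2-SVP in the gas phase was 10.1 kcal/mol too high.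

The same saddle point can also be counted from another starting point. Taking the two partners already associated as the zero yields a barrier of 22.5 kcal/mol in electronic energy above the complex of the two partners at ωB97M-V/def2-TZVP//B3LYP-D3(BJ)/def2-SVP in the gas phase.

The remaining variable is the level applied to fixed geometries: keeping the structures of the saddle point and of the minima on both sides as B3LYP-D3(BJ)/def2-SVP gave them, the barrier in electronic energy above the separated molecules in the gas phase is 13.0 kcal/mol at B3LYP-D3(BJ)/def2-SVP, 12.6 kcal/mol at B3LYP-D3(BJ)/6-31G(d), 14.0 kcal/mol at PBE0-D3(BJ)/def2-TZVP, 19.0 kcal/mol at ωB97X-D/6-311+G(d,p) and 20.0 kcal/mol at ωB97M-V/def2-TZVP. Against the geometry's own level the shifts can be taken one at a time. Set against B3LYP-D3(BJ)/def2-SVP, B3LYP-D3(BJ)/6-31G(d)//B3LYP-D3(BJ)/def2-SVP moves the barrier, counted from the separated molecules, by 0.4 kcal/mol, which counts as about the same, both in electronic energy in the gas phase. Set against B3LYP-D3(BJ)/def2-SVP, PBE0-D3(BJ)/def2-TZVP//B3LYP-D3(BJ)/def2-SVP moves the barrier, counted from the separated molecules, by 1.0 kcal/mol, which counts as about the same, both in electronic energy in the gas phase. Set against B3LYP-D3(BJ)/def2-SVP, ωB97X-D/6-311+G(d,p)//B3LYP-D3(BJ)/def2-SVP raises the barrier, counted from the separated molecules, by 6.1 kcal/mol, both in electronic energy in the gas phase.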